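`CC(C)[C:3]1=[CH:7]CCC[C@H:1]1[N:8]=[N+:5]=[N-:2]`

Look at the drawing with me. You have a six-membered carbon ring, and the question is which groups sit on the atoms that react. C1 is a ring carbon with one hydrogen, and it carries the azide group through N8. N5 is the central nitrogen of that group and N2 is its terminal nitrogen. Beside C1 stands C3, a ring carbon that bears the isopropyl group. C3 is double-bonded to C7, a ring carbon with one hydrogen. Here is the reaction as drawn: `CC(C)[C:3]1=[CH:7]CCC[C@H:1]1[N:8]=[N+:5]=[N-:2]>>CC(C)[C:3]1=[CH:1]CCC[C@@H:7]1[N:2]=[N+:5]=[N-:8]`. What has to change? N2-C7 forms and N8-C1 breaks, while C1-C3 rises to a double bond and C3-C7 drops to a single bond.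

The step drawn here, read from left to right, is a [3,3]-sigmatropic shift of an allylic azide (Winstein rearrangement). The two sides of this step are mirror images of one molecule, which a drawing without stereo marks does not show: the step is degenerate.

The saddle point and the minima on both sides were optimised at B3LYP-D3(BJ)/def2-SVP, and every other level here is a single point on those geometries. So what can you ask? How high does the saddle point stand at each level? How far apart do those numbers lie?

You need one convention for the energies: unless something else is named, an energy here is an electronic energy at B3LYP-D3(BJ)/def2-SVP in the gas phase, and a barrier is counted from the reactant at its lowest located minimum. How high, then? The calculation arrives at a 23.8 kcal/mol barrier in electronic energy above the reactant at its lowest located minimum at B3LYP-D3(BJ)/def2-SVP in the gas phase. A single point on the optimised structures returns a 26.9 kcal/mol barrier in electronic energy above the reactant at its lowest located minimum at M06-2X/6-311+G(d,p)//B3LYP-D3(BJ)/def2-SVP in the gas phase. The second single point returns a 26.6 kcal/mol barrier in electronic energy above the reactant at its lowest located minimum at ωB97M-V/def2-TZVP//B3LYP-D3(BJ)/def2-SVP in the gas phase.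

And the two ends of the step? What separates them in energy? For the level of the geometries, you get a reaction energy of 0.0 kcal/mol in electronic energy between the separate, relaxed molecules of the two sides at B3LYP-D3(BJ)/def2-SVP in the gas phase. The first single point brings a reaction energy of 0.0 kcal/mol in electronic energy between the separate, relaxed molecules of the two sides at M06-2X/6-311+G(d,p)//B3LYP-D3(BJ)/def2-SVP in the gas phase. The second brings a reaction energy of 0.0 kcal/mol in electronic energy between the separate, relaxed molecules of the two sides at ωB97M-V/def2-TZVP//B3LYP-D3(BJ)/def2-SVP in the gas phase.

Now back to the barrier, with the levels in the same order. How far apart are the numbers? Set against B3LYP-D3(BJ)/def2-SVP, M06-2X/6-311+G(d,p)//B3LYP-D3(BJ)/def2-SVP raises the barrier, counted from the reactant at its lowest located minimum, by 3.1 kcal/mol, both in electronic energy in the gas phase. Take the remaining level: set against B3LYP-D3(BJ)/def2-SVP, ωB97M-V/def2-TZVP//B3LYP-D3(BJ)/def2-SVP raises the barrier, counted from the reactant at its lowest located minimum, by 2.8 kcal/mol, both in electronic energy in the gas phase.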